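In `O[CH:2]=[O:7].C=C(C)[CH:9]([OH:1])[CH3:6]>>C=C(C)[CH:9]=[O:1].O[CH:2]([OH:7])[CH3:6]`, C2-C6 and O7-H1 have to be made and C6-C9 and H1-O1 have to be broken: how far does the barrier of this step depend on the kind of calculation?

This step is classed by the bonds that change in it: a carbon-carbon bond forms, a hydrogen-oxygen bond forms, a carbon-carbon bond breaks, a hydrogen-oxygen bond breaks, a carbon-oxygen single bond becomes a double bond and a carbon-oxygen double bond becomes a single bond; the other members are steps that start from two molecules, taken from a public data set and computed anew, that share this pattern. The sorting looks at the changing bonds and at which of them share an atom, at nothing beyond in the molecules; the members hold up to 10 non-hydrogen atoms.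

Let us take the two molecules in turn. Formic acid, `O[CH:2]=[O:7]`, has C2 as its only carbon, and C2 bears a hydrogen, a hydroxyl group and the doubly bonded O7. The alcohol, `C=C(C)[CH:9]([OH:1])[CH3:6]`, has its hydroxyl oxygen O1, which holds H1, on C9; C9 also bears a hydrogen, the methyl carbon C6 and an isopropenyl group. The methyl carbon C6 leaves C9 and ends on C2: C6-C9 breaks and C2-C6 forms. H1 leaves O1 and ends on O7: H1-O1 breaks and O7-H1 forms. C9-O1 rises to a double bond, and C2-O7 drops to a single bond. At the saddle point the reacting atoms form a ring of six atoms. The new molecules are methacrolein, `C=C(C)[CH:9]=[O:1]`, with an aldehyde group at C9, and `[CH3:6][CH:2](O)[OH:7]`, in which C2 now holds a methyl group and two hydroxyl groups.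

Gas phase, electronic energies, barriers from the separated molecules; the geometries come from B3LYP-D3(BJ)/def2-SVP. This step's barrier is 63.6 kcal/mol at B3LYP-D3(BJ)/def2-SVP and 75.1 kcal/mol at ωB97M-V/def2-TZVP: it moves by +11.5 kcal/mol. That move has a median of +9.9 kcal/mol in its class (119 steps computed alike) and runs from +7.4 kcal/mol to +12.7 kcal/mol in eight of ten: this step lies inside that span. What carries over to a next step computed alike is the barrier at B3LYP-D3(BJ)/def2-SVP plus the class's median, with an allowance of 2.8 kcal/mol, as an estimate of the barrier at ωB97M-V/def2-TZVP: in the class itself that held for eight of ten or more of the steps. If nothing is added, this step's barrier at B3LYP-D3(BJ)/def2-SVP is 11.5 kcal/mol off the one at ωB97M-V/def2-TZVP; with the median added the sum reads 73.5 kcal/mol and misses by 1.6 kcal/mol: within the allowance. This step belongs to the 119 steps counted.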